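Question: how high is the barrier for the ring closure between `[CH2:1]=[CH:7][C:3](=[CH2:4])Br` and `[CH2:5]=[C:6]1CCOC1=O`, and from where is it counted?

Read the groups off the drawn structures. In the open-chain partner, C3 carries the bromine atom and lies between the methylene end C4 and C7, which is joined to the methylene end C1. In the lactone, C6 is a ring carbon next to the carbonyl group and bears the exocyclic methylene C5. C1-C5 forms and C4-C6 forms. C1-C7 drops to a single bond, C3-C4 drops to a single bond, C5-C6 drops to a single bond, and C7-C3 rises to a double bond. The reacting atoms make a ring of six at the exo transition state, and C6 becomes the spiro carbon of `O=C1OCC[C@]12CCC=C(Br)C2`.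

The forecaster reasoned that the lactone carbonyl would pull electron density from the exocyclic alkene and bring the barrier down. It reasoned that the bromine should disturb the four-carbon partner only weakly. The forecaster thought that building a quaternary spiro centre at C6 would push the barrier back up. For the reaction energy, the forecaster argued that turning two pi bonds into two sigma bonds should release much energy, and that the lost conjugation of alkene and carbonyl would take some of it away.

For everything that comes next, energies are given in electronic energy at ωB97M-V/def2-TZVP//B3LYP-D3(BJ)/def2-SVP in the gas phase, unless something else is named, and a barrier is counted from the separated molecules. For the approach of the free partners the calculation finds a 16.4 kcal/mol barrier in electronic energy above the separated molecules at ωB97M-V/def2-TZVP//B3LYP-D3(BJ)/def2-SVP in the gas phase. On the height of the saddle point, the blind forecast of 20.0 kcal/mol for the barrier in electronic energy above the separated molecules at ωB97M-V/def2-TZVP//B3LYP-D3(BJ)/def2-SVP in the gas phase came out 3.6 kcal/mol too high. The product side lies at a reaction energy of -49.4 kcal/mol in electronic energy between the separate, relaxed molecules of the two sides at ωB97M-V/def2-TZVP//B3LYP-D3(BJ)/def2-SVP in the gas phase. The blind forecast of -38.0 kcal/mol for the reaction energy in electronic energy between the separate, relaxed molecules of the two sides at ωB97M-V/def2-TZVP//B3LYP-D3(BJ)/def2-SVP in the gas phase came out 11.4 kcal/mol too high.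

The starting point of the count comes next. With the other zero, the same saddle point has a 21.0 kcal/mol barrier in electronic energy above the complex of the two partners at ωB97M-V/def2-TZVP//B3LYP-D3(BJ)/def2-SVP in the gas phase.

Now the level of theory, on unchanged geometries: the barrier in electronic energy above the separated molecules in the gas phase, always with the saddle point and the minima on both sides as optimised at B3LYP-D3(BJ)/def2-SVP, comes to 9.4 kcal/mol at B3LYP-D3(BJ)/def2-SVP, 20.3 kcal/mol at B3LYP/6-31G(d), 12.1 kcal/mol at M06-2X/6-31G(d), 16.9 kcal/mol at ωB97X-D/def2-TZVP and 16.4 kcal/mol at ωB97M-V/def2-TZVP. Against the geometry's own level, in electronic energy in the gas phase, the change from B3LYP-D3(BJ)/def2-SVP to B3LYP/6-31G(d)//B3LYP-D3(BJ)/def2-SVP raises the barrier, counted from the separated molecules, by 10.9 kcal/mol. Likewise, in electronic energy in the gas phase, the change from B3LYP-D3(BJ)/def2-SVP to M06-2X/6-31G(d)//B3LYP-D3(BJ)/def2-SVP raises the barrier, counted from the separated molecules, by 2.7 kcal/mol. Finally, in electronic energy in the gas phase, the change from B3LYP-D3(BJ)/def2-SVP to ωB97X-D/def2-TZVP//B3LYP-D3(BJ)/def2-SVP raises the barrier, counted from the separated molecules, by 7.5 kcal/mol.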